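What happens to the atoms in `CC(C)C=[C:5]=[O:3].O=[C:6]=[CH:1]C(F)(F)F>>CC(C)/C=[C:5]1/[O:3][C:6](=O)[C@@H:1]1C(F)(F)F`, and how high is the barrier?

Good question, and the place to start is the list of bonds. C1-C5 forms. C6-O3 forms. C1-C6 drops to a single bond, and C5-O3 drops to a single bond. Every other bond stands as drawn on both sides.

Now read the two molecules. In `CC(C)C=[C:5]=[O:3]`, C5 has two double bonds, one to O3 and one to the carbon that bears the isopropyl group. In `O=[C:6]=[CH:1]C(F)(F)F`, C6 likewise has two double bonds, one to C1 and one to an oxygen that carries no label, and C1 bears one hydrogen and the trifluoromethyl group. Each molecule is thus a chain of three atoms with a carbon at its centre. The new connections cross between the chains: C1, an end atom of one chain, attaches to C5, the central atom of the other, and O3, an end atom of that other chain, attaches to C6, the central atom of the chain that holds C1.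

Walk round the product, `CC(C)/C=[C:5]1/[O:3][C:6](=O)[C@@H:1]1C(F)(F)F`: C1 is bonded to C5, C5 to O3, O3 to C6, and C6 back to C1. The ring as drawn has four members, three carbons and one oxygen. C5 keeps its double bond to the carbon with the isopropyl group, and that double bond now stands outside the ring. C6 keeps its double bond to the unlabelled oxygen, also outside the ring. O3 now has two single bonds, one to C5 and one to C6. C1 has four single bonds, to C5, to C6, to its hydrogen and to the trifluoromethyl group, and the drawing gives it a defined configuration. No atom carries a formal charge on either side.

That leaves the cost of the step.

Energies are electronic, at B3LYP-D3(BJ)/def2-SVP; the barrier is counted from the complex of the two partners; each number in a solvent rests on single points at the gas-phase geometries and is set against the gas phase; 0.5 kcal/mol or less counts as about the same.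

For this step the calculation gives a barrier of 32.3 kcal/mol in the gas phase.

Acetonitrile lowers the barrier by 6.2 kcal/mol in the conductor-like model and lowers it by 6.1 kcal/mol in SMD.

Toluene lowers the barrier by 3.2 kcal/mol in the conductor-like model and lowers it by 2.2 kcal/mol in SMD.

Of the two solvents in the conductor-like model, acetonitrile gives the lower barrier, by 3.0 kcal/mol.

The charges are IAO charges.

The labelled atoms are C1 and C6 of the molecule with the trifluoromethyl group and C5 and O3 of the molecule with the isopropyl group; at them C1-C5 forms, C6-O3 forms, C1-C6 drops to a single bond and C5-O3 drops to a single bond.

The labelled atoms bear about as much charge, whatever its sign, at the transition state as at the reactant end of the path.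

Take 100 steps computed alike whose labelled atoms bear about as much charge, signs aside, at the transition state: acetonitrile in the conductor-like model lowers the barrier in 51 of them, leaves it about the same in 33 and raises it in 16; this step is among the 51 with the lower barrier; in SMD acetonitrile lowers this step's barrier.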